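`C[CH2:8][C@H:5](O)[C:7](N)=O`

Take the ring of four atoms in which the bonds change at the saddle point: C8, H8, C7 and C5, in the step `C[CH2:8][C@H:5](O)[C:7](N)=O>>C/[CH:8]=[CH:5]\O.N[CH:7]=O`. The bonds that change in this step: a carbon-hydrogen bond forms, a carbon-carbon bond breaks, a carbon-hydrogen bond breaks and a carbon-carbon single bond becomes a double bond; the members of its class, steps that start from one molecule, drawn from two public data sets and recomputed here, share this pattern. The class takes in which changing bonds share an atom and leaves out all else in a structure; in size the members go up to 10 non-hydrogen atoms.

What is the starting molecule? It is an open-chain amide with a hydroxyl group on the carbon next to the carbonyl carbon. The chain runs from the methyl group through C8 and C5 to C7, four carbons in all. What does each reacting atom carry? C7 is the amide carbon, with its amino group and its carbonyl oxygen, and it is joined to C5. C5 is a stereocentre, with a hydroxyl group and a hydrogen. C8 is a methylene carbon that bears the methyl group, H8 and a second hydrogen.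

Which bonds change, then? You have four to name. C8-H8 breaks and C7-H8 forms. C5-C7 breaks, and one molecule becomes two. C5-C8 rises to a double bond.

What do you have in the products? One is formamide, `N[CH:7]=O`, in which C7 now bears the former H8 in the place of C5. The other is an enol, `C/[CH:8]=[CH:5]\O`: its new double bond has a hydroxyl group and a hydrogen on C5, the methyl group and a hydrogen on C8, and it is drawn with the methyl and hydroxyl groups on the same side.

Measured from the minimum at the reactant end of the path, the two barriers share one level, B3LYP-D3(BJ)/def2-SVP, which also gave geometries and harmonic frequencies; the gas counts as ideal, 1 atm, 298.15 K; in this class one molecule passes through the saddle point. From electronic to Gibbs free energy a barrier adds three changes: zero-point energy, thermal enthalpy, and entropy times minus the temperature. This step's barrier is 97.6 kcal/mol in electronic energy and 94.6 kcal/mol in free energy: a correction of -3.0 kcal/mol. -3.1 kcal/mol is the median correction over 270 of the class's steps, and -6.1 kcal/mol to -2.0 kcal/mol holds four in five of them; the step told here lies inside that range. With 3.1 kcal/mol taken off, the electronic barrier met the barrier in free energy within 3.0 kcal/mol in at least four of five counted steps; the same serves for a further step of the class. For this step the median correction gives 94.5 kcal/mol, the computed barrier 94.6 kcal/mol: a gap of 0.1 kcal/mol, inside the margin.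

How often such an estimate holds was counted on some computed cases of the class; for further cases it may hold less often.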